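`C/[CH:6]=[CH:7]\CO.N#Cc1ccc([C:5](=[O:1])[O:9][OH:8])cc1>>C[C@H:6]1[C@@H:7](CO)[O:8]1.N#Cc1ccc([C:5]([OH:1])=[O:9])cc1`

`C/[CH:6]=[CH:7]\Cl.N#Cc1ccc([C:5](=[O:1])[O:9][OH:8])cc1>>C[C@H:6]1[C@@H:7](Cl)[O:8]1.N#Cc1ccc([C:5]([OH:1])=[O:9])cc1`

The pair shown is made of two reactions of a single class: each time, from left to right as drawn, an epoxidation of an alkene by a peracid (the Prilezhaev reaction).

The hydroxymethyl member and the chloro member share one reagent and one coproduct: the left-hand side of each holds the same cyano-substituted peracid, and the right-hand side holds the same cyano-substituted benzoic acid. They also share the same changes of bonds. On each left-hand side stands an alkene with a carbon-carbon double bond between C6 and C7 and a methyl group on C6; in the peracid, O1 is doubly bonded to C5, and the atoms C5, O9, O8 and H8 form a chain. On each right-hand side, O8 belongs to an epoxide and is bonded to C6 and C7, while the former H8 is bonded to O1. C6-O8 forms, C7-O8 forms and H8-O1 forms. O8-H8 breaks and O8-O9 breaks. C6-C7 drops to a single bond, C5-O1 drops to a single bond, and O9-C5 rises to a double bond. The epoxide is a three-membered ring of one oxygen and two carbons.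

The one group changed is the substituent on C7. In the hydroxymethyl member, the methylene carbon of the hydroxymethyl group is bonded to C7, and the hydroxyl oxygen stands one atom beyond it. In the chloro member, a chlorine atom is bonded directly to C7. C7 is an atom whose bonds change, so the group sits on a carbon of the double bond on the left-hand side and on a carbon of the epoxide ring, next to O8, on the right-hand side.

At neither level is a structure relaxed again: reactants and products stand as optimised at B3LYP-D3(BJ)/def2-SVP; a difference of 1.0 kcal/mol or less is too close to call; above that, the lower reaction energy is the more negative or less positive one; either member's reaction energy is a difference between the separate, relaxed molecules of the two sides: right-hand side less left-hand side; the four reaction energies are electronic energies, computed for the gas phase.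

At M06-2X/def2-TZVP, -59.1 kcal/mol is computed as the reaction energy of the hydroxymethyl member, -54.9 kcal/mol as that of the chloro member; the two differ by 4.2 kcal/mol, with the hydroxymethyl member the lower.

At ωB97M-V/def2-TZVP the hydroxymethyl member shows a reaction energy of -56.0 kcal/mol, the chloro member one of -52.2 kcal/mol; the hydroxymethyl member's reaction energy is the lower of the two, by 3.8 kcal/mol.

The chloro member's reaction energy less the hydroxymethyl member's equals the energy of an exchange on paper, in which the chloro member's reaction runs forwards and the hydroxymethyl member's backwards.

From M06-2X/def2-TZVP to ωB97M-V/def2-TZVP, +3.1 kcal/mol is the shift of the hydroxymethyl member's reaction energy and +2.7 kcal/mol that of the chloro member's; with its sign, the difference is +4.2 kcal/mol before and +3.8 kcal/mol after the change, 0.4 kcal/mol apart.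

Within the class (756 counted pairs from 492 reactions), the median shift of a reaction energy is 3.1 kcal/mol in size, the median change of a difference 0.2 kcal/mol; eight in ten differences change by 0.4 kcal/mol or less; for the 420 pairs that can be ranked at M06-2X/def2-TZVP, the ranking at ωB97M-V/def2-TZVP is the same in 391, reversed in none and too close to call in 29; this pair is one of the pairs counted for the class.

If a further pair from the class is to be judged, carry the difference at M06-2X/def2-TZVP over unchanged; eight times out of ten the difference at ωB97M-V/def2-TZVP lies within 0.4 kcal/mol of that; the lower member stays the lower in 391 of 420 pairs that can be ranked; single reaction energies are shifted at least twice as much, 3.1 kcal/mol against 0.2 kcal/mol in the median; what is measured is the change of level, not the error of either level.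

The rule, applied to this pair, misses by 0.4 kcal/mol, within the 0.4 kcal/mol allowed; and the hydroxymethyl member keeps the lower reaction energy from M06-2X/def2-TZVP to ωB97M-V/def2-TZVP.

How often such an estimate holds was counted on some computed cases of the class; for further cases it may hold less often.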